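`Cc1ccc(S[C:5]([O:8][CH2:7][CH:2]=[CH2:6])=[S:3])cc1`

C5 carries three heteroatoms: the doubly bonded sulfur S3, the oxygen O8 and a sulfur that bears a methyl-substituted phenyl ring. O8 holds the allyl chain, with the methylene C7 bonded to oxygen, C2 next and the terminal methylene C6 joined to C2 by a double bond. The reaction as drawn is `Cc1ccc(S[C:5]([O:8][CH2:7][CH:2]=[CH2:6])=[S:3])cc1>>Cc1ccc(S[C:5](=[O:8])[S:3][CH2:6][CH:2]=[CH2:7])cc1`. The step drawn here, read from left to right, is a concerted [3,3] rearrangement of an O-allylic thiono compound to the S-allylic thiolo compound. S3-C6 forms and O8-C7 breaks. In the same step S3-C5 drops to a single bond, C5-O8 rises to a double bond, C2-C6 drops to a single bond and C7-C2 rises to a double bond. The six atoms S3, C5, O8, C7, C2 and C6 make up the ring of the transition state, a boat.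

From the structures one would expect a strongly downhill step, since a thiocarbonyl unit would be traded for a carbonyl unit. The forecaster judged that the boat would carry a torsional cost. It reasoned that a large, polarizable sulfur and an activated allylic carbon-oxygen bond should ease the climb. The forecaster reasoned that the short, strong O8-C7 bond would have to stretch before the long, soft S3-C6 bond could reach bonding distance, so it expected O8-C7 to change ahead of S3-C6. The forecaster argued that an exothermic step should not have a late transition state, and it judged that a central one should be the outcome. No intermediate was expected, and the path should run in a single stage through one transition state.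

The level is B3LYP-D3(BJ)/def2-SVP in the gas phase and the energies are given in electronic energy, unless something else is named; a barrier is counted from the minimum at the reactant end of the path. Bond orders are Wiberg bond orders in the IAO basis. The bonds to watch are S3-C6 and O8-C7: 4% into the stretch of the path in which the bonds change, the electronic energy at B3LYP-D3(BJ)/def2-SVP in the gas phase stands at 15.3 kcal/mol above the minimum at the reactant end of the path; S3-C6 is 2.79 Å long (bond order 0.06), O8-C7 is 1.51 Å long (0.83). Where does the transition state lie? The transition state lies at 36% of the stretch of the path in which the bonds change. Attention returns to S3-C6 and O8-C7: 36% into the stretch of the path in which the bonds change, the electronic energy at B3LYP-D3(BJ)/def2-SVP in the gas phase stands at 25.1 kcal/mol above the minimum at the reactant end of the path; S3-C6 is 2.59 Å long (bond order 0.30), O8-C7 is 1.89 Å long (0.43). At 36% of that stretch the path is not yet at its end: the energy there lies 39.2 kcal/mol above the minimum at the product end of the path. The step comes out with a reaction energy of -14.1 kcal/mol in electronic energy between the minima at the two ends of the path at B3LYP-D3(BJ)/def2-SVP in the gas phase.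

How high is the barrier? The calculation arrives at a 30.5 kcal/mol barrier in electronic energy above the minimum at the reactant end of the path at ωB97M-V/def2-TZVP//B3LYP-D3(BJ)/def2-SVP in the gas phase. Next to it stands a 25.1 kcal/mol barrier in electronic energy above the minimum at the reactant end of the path at B3LYP-D3(BJ)/def2-SVP in the gas phase. The blind forecast of 31.0 kcal/mol for the barrier in electronic energy above the minimum at the reactant end of the path at B3LYP-D3(BJ)/def2-SVP in the gas phase lies 5.9 kcal/mol over the calculated value.

Do S3-C6 and O8-C7 change together or one after the other? O8-C7 is further along than S3-C6 at the transition state. As for the sequence, the blind forecast that O8-C7 would change before S3-C6 along the path has the numbers leaning for it: they put O8-C7 ahead, though not by enough on every measure for a firm call. On the position of the saddle point, the blind forecast that the transition state would be central holds: the two forming and breaking bonds have made 41% of their change in bond order at the transition state, on average: by that measure (under 40% early, over 60% late) it is central; where it lies on the way, in per cent of the stretch, is another measure. The blind forecast that the path would run in one stage holds: the path has a single stage.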